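`Fc1co[c:7]([N:4]=[N+:2]=[N-:1])[n:6]1>>Fc1co[c:7]2[n:4][n:2][n:1][n:6]12`

`c1c[n:6][c:7]([N:4]=[N+:2]=[N-:1])o1>>c1c[n:6]2[n:1][n:2][n:4][c:7]2o1`

The two reactions drawn here belong to one class: read from left to right, each is an azide-tetrazole ring closure.

Both reactions start from the same framework: a five-membered oxazole ring in which C7 stands between the ring oxygen and the ring nitrogen N6. C7 carries an azide chain, bonded through N4 and running on through N2 to the terminal nitrogen N1. In each reaction N1 bonds to N6, so N6-N1 forms and closes a new ring; no bond breaks as drawn. In the same step C7-N6 and N4-N2 drop to single bonds and C7-N4 gains double-bond character. The one changed group stands on the ring carbon bonded to N6, next to the atom that takes on the new bond: the fluoro member has a fluorine atom there, the hydrogen member a hydrogen atom. Each product is a bicycle, with a tetrazole ring of five atoms fused to the oxazole ring. The two rings share C7 and N6.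

Both kinds of energy rest on the geometries computed at B3LYP-D3(BJ)/def2-SVP, and the harmonic frequencies are computed there too; two barriers that lie 1.0 kcal/mol or less apart count as too close to call; both members' barriers are counted from the reactant at its lowest located minimum; the numbers compared are barriers at B3LYP-D3(BJ)/def2-SVP in the gas phase; for the free energies every molecule counts as an ideal gas at 1 atm and 298.15 K.

The fluoro member comes to a barrier of 33.1 kcal/mol in electronic energy, the hydrogen member to one of 29.5 kcal/mol; the gap is 3.6 kcal/mol, and the lower barrier is the hydrogen member's.

In free energy one finds a barrier of 33.6 kcal/mol for the fluoro member and of 30.0 kcal/mol for the hydrogen member; the hydrogen member's is the lower by 3.6 kcal/mol.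

With the change of the kind of energy the fluoro member's barrier moves by +0.5 kcal/mol and the hydrogen member's by +0.5 kcal/mol; the gap, the hydrogen member's barrier less the fluoro member's, stays at -3.6 kcal/mol: unchanged to the tenth.

Across 442 counted pairs of 386 reactions in this class, barriers move by 0.3 kcal/mol in the median, gaps by 0.1 kcal/mol, each taken without its sign; in eight of ten pairs the gap moves by 0.3 kcal/mol at most; among the 85 pairs with a called gap in electronic energy the order is the same in free energy for 82, the other way round for none and too close to call for 3; this pair is among those counted.

Should a further pair of this class come up, what the gap is in electronic energy serves as the estimate in free energy, and eight of ten stay within 0.3 kcal/mol of that; the barriers themselves move at least twice as far: 0.3 kcal/mol in the median against 0.1 kcal/mol; these numbers leave aside how near the harmonic treatment comes to the truth.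

Worked on this pair: a move of 0.0 kcal/mol, within the allowance of 0.3 kcal/mol; and the order stands: the lower barrier is the hydrogen member's in electronic energy and in free energy.

How often such an estimate holds was counted on some computed cases of the class; for further cases it may hold less often.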